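The bonds that have to be made in `C1CC[Se:2]C1.Clc1ccc([C:9](=[O:4])[O:7][OH:3])cc1>>C1CC[Se:2](=[O:3])C1.Clc1ccc([C:9]([OH:4])=[O:7])cc1` are Se2-O3 and H3-O4, and the bonds that have to be broken are O3-H3 and O3-O7. The step drawn here, read from left to right, is an oxidation of a selenide to the selenoxide by a peracid. Two molecules stand on the left. The selenide `C1CC[Se:2]C1` is a saturated five-membered ring of four carbon atoms and one selenium atom, Se2, which carries no oxygen as drawn. The peracid `[O:4]=[C:9]([O:7][OH:3])c1ccc(Cl)cc1` holds a chain that runs from C9 through O7 to O3 and ends at H3, and O4 is the carbonyl oxygen on C9. C9 stands on a benzene ring whose chlorine lies para to it. Two molecules stand on the right as well. The selenoxide `[O:3]=[Se:2]1CCCC1` has O3 as a terminal oxygen on Se2, drawn with a double bond. The other product, `[O:7]=[C:9]([OH:4])c1ccc(Cl)cc1`, is para-chlorobenzoic acid. O3 is the one atom that passes from the peracid to the selenide, and H3 stays within the molecule that came from the peracid, now as the hydroxyl hydrogen on O4. The two oxygen atoms on C9 exchange their roles as drawn: C9-O4 drops to a single bond, and O7-C9 rises to a double bond. O7 starts with two single bonds and ends as the carbonyl oxygen of the acid. None of the four molecules bears a formal charge in the drawing. Geometries, harmonic frequencies and energies are all computed at B3LYP-D3(BJ)/def2-SVP in the gas phase; in this class two molecules become two others; a reaction energy here is the product side's energy less the reactant side's, taken between the separate, relaxed molecules of the two sides. In electronic energy the reaction energy is -25.2 kcal/mol, with zero-point energy -25.6 kcal/mol: this step's correction comes to -0.4 kcal/mol. The correction is a change in zero-point energy, the energy that every vibration keeps even at absolute zero: the product side's less the reactant side's. Whatever the class, over 2,071 computed steps in which two molecules become two others, the largest with 23 non-hydrogen atoms, the correction has a median of +1.2 kcal/mol, and four in five lie between -0.2 kcal/mol and +1.8 kcal/mol; so a step of no known class is estimated by its electronic reaction energy plus 1.2 kcal/mol, with 1.4 kcal/mol as the margin. A step run backwards has the opposite correction, though, so that estimate holds only for steps like those counted. Set apart as this class, 36 counted steps show a median correction of -0.3 kcal/mol, with -0.5 kcal/mol to -0.1 kcal/mol for four in five; this step lies inside that range. Knowing the class sharpens the estimate: take 0.3 kcal/mol off the electronic reaction energy of a further step to reach the one with zero-point energy, margin 0.2 kcal/mol, that range's farthest reach from its median; neither margin says how accurate a reaction energy is at this level: each measures the spread of the correction. On this step, by the count of molecules alone, -25.2 kcal/mol plus 1.2 kcal/mol gives -24.0 kcal/mol, 1.6 kcal/mol from the computed -25.6 kcal/mol: outside the count's margin of 1.4 kcal/mol. By the class's rule the estimate is -25.2 kcal/mol less 0.3 kcal/mol, or -25.5 kcal/mol: a gap of 0.1 kcal/mol to the computed -25.6 kcal/mol, inside that rule's margin of 0.2 kcal/mol; on this step the class's rule is the closer of the two.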